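`Brc1ccc([B:6](c2ccc(Br)cc2)[CH2:4][C:2]#[N:7])cc1`

Boron B6 carries two bromophenyl groups, and on the left it also carries the methylene carbon C4, which leads on to the cyano group, C2 and N7: `Brc1ccc([B:6](c2ccc(Br)cc2)[CH2:4][C:2]#[N:7])cc1>>Brc1ccc([B:6](c2ccc(Br)cc2)[N:7]=[C:2]=[CH2:4])cc1`. On the left, then, boron has three carbon neighbours. On the right it has two carbons and one nitrogen. The two bromophenyl groups stay on B6 from one side to the other, each with its bromine on the ring, and C4 keeps its two hydrogens. C2 stands between C4 and N7 on both sides, so boron has to cross that short chain from one end to the other. B6-N7 forms and B6-C4 breaks. C4-C2 gains double-bond character, and C2-N7 is drawn triple on the left and double on the right, which leaves C4 as a methylene end. The step drawn here, read from left to right, is a 1,3 shift of boron from carbon to nitrogen in alpha-boryl nitriles.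

How high is the barrier to this shift, and how much energy lies between the two ends? What does each other level give for this same saddle point? The saddle point and the minima on both sides were optimised at B3LYP-D3(BJ)/def2-SVP, and every other level here is a single point on those structures. The setting, unless another is named: electronic energy, B3LYP-D3(BJ)/def2-SVP, the gas phase, with a barrier measured from the reactant at its lowest located minimum.

The calculation finds a 28.4 kcal/mol barrier in electronic energy above the reactant at its lowest located minimum at B3LYP-D3(BJ)/def2-SVP in the gas phase. Between the two ends of the step lies a reaction energy that comes to -7.5 kcal/mol in electronic energy between the reactant and the product, each at its lowest located minimum at B3LYP-D3(BJ)/def2-SVP in the gas phase.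

Now the single points, one at a time, starting with the same functional on another basis set. This one has a 28.8 kcal/mol barrier in electronic energy above the reactant at its lowest located minimum at B3LYP-D3(BJ)/6-31G(d)//B3LYP-D3(BJ)/def2-SVP in the gas phase. The two ends are separated by a reaction energy that comes to -3.7 kcal/mol in electronic energy between the reactant and the product, each at its lowest located minimum at B3LYP-D3(BJ)/6-31G(d)//B3LYP-D3(BJ)/def2-SVP in the gas phase. Going from B3LYP-D3(BJ)/def2-SVP to B3LYP-D3(BJ)/6-31G(d)//B3LYP-D3(BJ)/def2-SVP, in electronic energy in the gas phase, moves the barrier, counted from the reactant at its lowest located minimum, by 0.4 kcal/mol: the two values count as about the same.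

Next comes the same basis set with another functional. The saddle point here stands at a 24.5 kcal/mol barrier in electronic energy above the reactant at its lowest located minimum at M06-2X/6-31G(d)//B3LYP-D3(BJ)/def2-SVP in the gas phase. For the two ends, the single points yield a reaction energy that comes to -1.8 kcal/mol in electronic energy between the reactant and the product, each at its lowest located minimum at M06-2X/6-31G(d)//B3LYP-D3(BJ)/def2-SVP in the gas phase. Going from B3LYP-D3(BJ)/def2-SVP to M06-2X/6-31G(d)//B3LYP-D3(BJ)/def2-SVP, in electronic energy in the gas phase, lowers the barrier, counted from the reactant at its lowest located minimum, by 3.9 kcal/mol.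

One level remains, with that second functional on another basis set. Its single point has a 25.6 kcal/mol barrier in electronic energy above the reactant at its lowest located minimum at M06-2X/def2-TZVP//B3LYP-D3(BJ)/def2-SVP in the gas phase. Across the step from left to right stands a reaction energy that comes to -3.1 kcal/mol in electronic energy between the reactant and the product, each at its lowest located minimum at M06-2X/def2-TZVP//B3LYP-D3(BJ)/def2-SVP in the gas phase. Going from B3LYP-D3(BJ)/def2-SVP to M06-2X/def2-TZVP//B3LYP-D3(BJ)/def2-SVP, in electronic energy in the gas phase, lowers the barrier, counted from the reactant at its lowest located minimum, by 2.8 kcal/mol.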